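Let us put the step on the board and look at the groups around the reacting atoms: `CC(C)/[C:6]([C:3](C)=[O:1])=[C:4](\C)[CH3:7]>>CC(C)/[C:6](=[C:3](\C)[OH:1])[C:4](C)=[CH2:7]`. C3 carries the carbonyl oxygen O1 and a methyl group. C6, its neighbour, carries an isopropyl group. C4, joined to C6 by a drawn double bond, carries two carbon groups: a plain methyl group and the C7 methyl group, which holds H7.

Now we read across to the right-hand side. There the former H7 sits on O1, so the H7-C7 bond breaks and the H7-O1 bond forms. The C7-C4 bond rises to a double bond, and the C6-C3 bond rises to a double bond. The C4-C6 bond drops to a single bond, and the C3-O1 bond drops to a single bond.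

The step drawn here, read from left to right, is a [1,5] sigmatropic shift of hydrogen from a methyl group, cis to the carbonyl group, to the oxygen of an enone or enal, giving a dienol.

We locate the saddle point of this step and the minima on both sides by optimising at B3LYP-D3(BJ)/def2-SVP in the gas phase. Every other level we write up is a single point on those geometries. How high is the barrier at the geometry's own level? What is the reaction energy there? And how far do these two numbers differ from level to level? We take the levels one at a time, one functional after another and one basis set after another.

Energies are given in electronic energy at B3LYP-D3(BJ)/def2-SVP in the gas phase and a barrier is counted from the reactant at its lowest located minimum, unless something else is named. At the saddle point of our step the calculation finds a 28.2 kcal/mol barrier at B3LYP-D3(BJ)/def2-SVP in the gas phase, in electronic energy, above the reactant at its lowest located minimum. Between the two ends of the step we write down a 10.0 kcal/mol reaction energy at B3LYP-D3(BJ)/def2-SVP in the gas phase, in electronic energy, between the reactant and the product, each at its lowest located minimum.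

Next we keep the functional and change the basis set. The saddle point now comes out with a 30.1 kcal/mol barrier at B3LYP-D3(BJ)/def2-TZVP//B3LYP-D3(BJ)/def2-SVP in the gas phase, in electronic energy, above the reactant at its lowest located minimum. For the two ends we have a 9.5 kcal/mol reaction energy at B3LYP-D3(BJ)/def2-TZVP//B3LYP-D3(BJ)/def2-SVP in the gas phase, in electronic energy, between the reactant and the product, each at its lowest located minimum. In electronic energy in the gas phase, the change from B3LYP-D3(BJ)/def2-SVP to B3LYP-D3(BJ)/def2-TZVP//B3LYP-D3(BJ)/def2-SVP raises the barrier, counted from the reactant at its lowest located minimum, by 1.9 kcal/mol.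

We return to the basis set of the geometry and change the functional. Our board now carries a 26.6 kcal/mol barrier at PBE0-D3(BJ)/def2-SVP//B3LYP-D3(BJ)/def2-SVP in the gas phase, in electronic energy, above the reactant at its lowest located minimum. Beside it we put a 9.2 kcal/mol reaction energy at PBE0-D3(BJ)/def2-SVP//B3LYP-D3(BJ)/def2-SVP in the gas phase, in electronic energy, between the reactant and the product, each at its lowest located minimum. In electronic energy in the gas phase, the change from B3LYP-D3(BJ)/def2-SVP to PBE0-D3(BJ)/def2-SVP//B3LYP-D3(BJ)/def2-SVP lowers the barrier, counted from the reactant at its lowest located minimum, by 1.6 kcal/mol.

The basis set of our second entry now returns, paired with another functional. This entry holds a 32.5 kcal/mol barrier at ωB97M-V/def2-TZVP//B3LYP-D3(BJ)/def2-SVP in the gas phase, in electronic energy, above the reactant at its lowest located minimum. Under it we note a 9.3 kcal/mol reaction energy at ωB97M-V/def2-TZVP//B3LYP-D3(BJ)/def2-SVP in the gas phase, in electronic energy, between the reactant and the product, each at its lowest located minimum. In electronic energy in the gas phase, the change from B3LYP-D3(BJ)/def2-SVP to ωB97M-V/def2-TZVP//B3LYP-D3(BJ)/def2-SVP raises the barrier, counted from the reactant at its lowest located minimum, by 4.3 kcal/mol.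

One level remains, with a further functional and a further basis set. Here we write a 32.3 kcal/mol barrier at ωB97X-D/6-311+G(d,p)//B3LYP-D3(BJ)/def2-SVP in the gas phase, in electronic energy, above the reactant at its lowest located minimum. Next to that goes a 9.9 kcal/mol reaction energy at ωB97X-D/6-311+G(d,p)//B3LYP-D3(BJ)/def2-SVP in the gas phase, in electronic energy, between the reactant and the product, each at its lowest located minimum. In electronic energy in the gas phase, the change from B3LYP-D3(BJ)/def2-SVP to ωB97X-D/6-311+G(d,p)//B3LYP-D3(BJ)/def2-SVP raises the barrier, counted from the reactant at its lowest located minimum, by 4.1 kcal/mol.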